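Notes to self, for when I come back to this one. Reactant end of the path: every bond as drawn, so read the drawing carefully. The whole step is `O=[S:3]1(=O)[CH2:7][CH:6]=[C:2](c2cccc(C(F)(F)F)c2)[CH2:9]1>>O=[S:3]=O.FC(F)(F)c1cccc([C:2]([CH:6]=[CH2:7])=[CH2:9])c1`.

The step drawn here, read from left to right, is a cheletropic loss of sulfur dioxide from a 3-sulfolene to a diene.

The reactant `O=[S:3]1(=O)[CH2:7][CH:6]=[C:2](c2cccc(C(F)(F)F)c2)[CH2:9]1` is a five-membered ring made of one sulfur and four carbons. The sulfur carries two oxygens, and as drawn it keeps both of them on the right-hand side, where it leaves as `O=[S:3]=O`. The four ring carbons form a chain, C7, C6, C2, C9, and S3 closes that chain by holding both of its ends. C7 and C9 are methylene carbons. C6 carries one hydrogen, and C2 carries the aryl ring, with the trifluoromethyl group meta on it. C7 hangs on C6 and C9 hangs on C2, so the two bonds to sulfur are different bonds.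

Now the list of changes. Two bonds break: C7-S3 and C9-S3. No new sigma bond appears anywhere, because every carbon pair joined in the diene `[CH2:7]=[CH:6][C:2](=[CH2:9])c1cccc(C(F)(F)F)c1` is already joined in the ring. What moves is the double bond pattern of the chain. C7-C6 rises to a double bond. C2-C9 rises to a double bond. C6-C2 drops to a single bond. So the chain starts with its double bond in the middle and finishes with one at each end and a single bond between them. The aryl ring stays on C2 and is drawn the same on both sides.

Open questions to carry along the path. How high is the top? Where along the stretch in which the bonds change does it lie? Do C7-S3 and C9-S3 change together or one after the other? And does anything stop on the way, or is there a single run from ring to diene?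

Conventions for all that comes next: unless something else is named, an energy here is an electronic energy at B3LYP-D3(BJ)/def2-SVP in the gas phase, and a barrier is counted from the minimum at the reactant end of the path. Likewise, by bond order is meant the Wiberg bond order in the IAO basis, by charge the IAO charge.

Start with the location of the top. The transition state comes at 48% of the stretch of the path in which the bonds change. In the molecule at that saddle point, the atom to look at is S3, with its two contacts to the chain ends: 48% into the stretch of the path in which the bonds change, the electronic energy at B3LYP-D3(BJ)/def2-SVP in the gas phase stands at 20.0 kcal/mol above the minimum at the reactant end of the path; C7-S3 is 2.42 Å long (bond order 0.29), C9-S3 is 2.18 Å long (0.43).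

Next, the height of that top. The climb comes out as a barrier in electronic energy above the minimum at the reactant end of the path at B3LYP-D3(BJ)/def2-SVP in the gas phase that comes to 20.0 kcal/mol. Right beside it stands a barrier in electronic energy above the minimum at the reactant end of the path at ωB97M-V/def2-TZVP//B3LYP-D3(BJ)/def2-SVP in the gas phase that comes to 33.4 kcal/mol.

How does the saddle point sit among the bond changes as a whole? Judged by how far the bond changes have come, the transition state is central.

Now the two bonds to sulfur, each on its own. C7-S3 reaches half of its change at 40% of the stretch of the path in which the bonds change, and C9-S3 reaches half of its change at 51% of that stretch.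

Does the path pause anywhere on its way? The path runs in one stage.

On the other side of the top, the thing to look at is once more S3 and what still ties it to the two carbons: 75% into the stretch of the path in which the bonds change, the electronic energy at B3LYP-D3(BJ)/def2-SVP in the gas phase stands at 14.5 kcal/mol above the minimum at the reactant end of the path; C7-S3 is 2.70 Å long (bond order 0.10), C9-S3 is 2.49 Å long (0.18).

At 75% of that stretch the path is not yet at its end: the energy there lies 12.6 kcal/mol above the minimum at the product end of the path. The step as a whole carries a reaction energy in electronic energy between the minima at the two ends of the path at B3LYP-D3(BJ)/def2-SVP in the gas phase that comes to 1.9 kcal/mol. On the same geometries the more reliable ωB97M-V/def2-TZVP gives this step a reaction energy of +14.4 kcal/mol.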